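`FC(F)(F)[C:3]1=[C:5](C(F)(F)F)[C@:4]2(c3ccco3)O[C@H:1]1[CH:8]=[CH:9]2>>FC(F)(F)[C:3]#[C:5]C(F)(F)F.c1coc(-[c:4]2o[cH:1][cH:8][cH:9]2)c1`

`COC(=O)C[C@:4]12O[C@H:1]([CH:8]=[CH:9]1)[C:3](C(F)(F)F)=[C:5]2C(F)(F)F>>COC(=O)C[c:4]1o[cH:1][cH:8][cH:9]1.FC(F)(F)[C:3]#[C:5]C(F)(F)F`

Each of the two reactions drawn here, read from left to right, is a retro-Diels-Alder loss of an alkyne from a 7-oxanorbornadiene to a furan.

In the 2-furyl member and the (methoxycarbonyl)methyl member alike, the reactant has the same bicyclic skeleton. The bridgehead carbons C1 and C4 are linked by an oxygen bridge and by two two-carbon bridges, one of C3 and C5 and the other of C8 and C9. Each two-carbon bridge holds a carbon-carbon double bond. C3 is joined to C1, and C5 to C4. C3 and C5 each carry a trifluoromethyl group, while C1, C8 and C9 each carry a hydrogen. Two bonds break, C4-C5 and C1-C3, and no bond is drawn as forming between atoms that were unconnected. C3-C5 rises to a triple bond, and this two-carbon unit leaves as an alkyne with a trifluoromethyl group on each end. In the remaining ring, C4-C9 and C8-C1 each rise to a double bond, and C9-C8 drops to a single bond. The oxygen, C1, C8, C9 and C4 then make up the five-membered ring of a furan. The one group that differs stands on C4, a bridgehead atom that loses a bond in the reaction. In the 2-furyl member it is a furan ring, attached through the ring carbon next to its oxygen. In the (methoxycarbonyl)methyl member it is a methylene carbon that bears a methyl ester group. The 2-furyl member thus gives two furan rings joined by a single bond at C4, and the (methoxycarbonyl)methyl member gives a furan that keeps its group on C4.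

Gaps of 1.0 kcal/mol or less are left uncalled; one set of geometries, from B3LYP-D3(BJ)/def2-SVP, serves both kinds of energy, and the harmonic frequencies come from there too; the numbers compared are barriers at B3LYP-D3(BJ)/def2-SVP in the gas phase; both members' barriers are counted from the reactant at its lowest located minimum; the free energies are for 298.15 K, each molecule taken as an ideal gas at 1 atm.

The 2-furyl member's barrier stands at 27.8 kcal/mol and the (methoxycarbonyl)methyl member's at 32.5 kcal/mol in electronic energy; the 2-furyl member's is the lower by 4.7 kcal/mol.

For the 2-furyl member the barrier in free energy is 24.6 kcal/mol, for the (methoxycarbonyl)methyl member it is 29.1 kcal/mol: the 2-furyl member has the lower barrier, by 4.5 kcal/mol.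

Going from electronic energy to free energy, the barrier of the 2-furyl member moves by -3.2 kcal/mol, that of the (methoxycarbonyl)methyl member by -3.4 kcal/mol: the gap (the (methoxycarbonyl)methyl member's barrier less the 2-furyl member's) goes from +4.7 kcal/mol to +4.5 kcal/mol and so moves by 0.2 kcal/mol.

Among 202 counted pairs that 157 reactions of the class form, 3.7 kcal/mol is the median size of a barrier's move and 0.2 kcal/mol that of a gap's; eight of ten gaps move by 0.5 kcal/mol or less; the order that is called in electronic energy, in 95 pairs, stands in free energy in 82, is turned round in none and is too close to call in 13; the count takes in this pair too.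

Turning to a further pair of the class, the gap in free energy is estimated as the gap in electronic energy, plus or minus 0.5 kcal/mol in eight cases of ten; a barrier by itself moves by 3.7 kcal/mol in the median, at least twice as far as a gap (0.2 kcal/mol); what is counted is what the change of the kind of energy does to a pair's gap, not the error of the harmonic treatment.

This pair's gap moves by 0.2 kcal/mol, within the allowance of 0.5 kcal/mol; the 2-furyl member has the lower barrier in electronic energy and in free energy alike: the order holds.

How often such an estimate holds was counted on some computed cases of the class; for further cases it may hold less often.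

B3LYP-D3(BJ)/def2-SVP puts the electronic barriers too low: on the same geometries ωB97M-V/def2-TZVP gives 35.5 kcal/mol for the 2-furyl member and 38.2 kcal/mol for the (methoxycarbonyl)methyl member.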